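`CO[C:8]1=[C:9](OC)[C@H:5]2CC[C@@H:1]1[C:6]2=[O:3]>>CO[C:8]1=[CH:1]CC[CH:5]=[C:9]1OC.[C-:6]#[O+:3]`

`CC[C:8]1=[C:9](OC)[C@H:5]2CC[C@@H:1]1[C:6]2=[O:3]>>CC[C:8]1=[CH:1]CC[CH:5]=[C:9]1OC.[C-:6]#[O+:3]`

As drawn, from left to right, either reaction is a cheletropic loss of carbon monoxide from a cyclic ketone to a diene.

The methoxy member and the ethyl member share one frame: a six-membered carbon ring with one double bond and two neighbouring methylene groups, bridged across by a ketone carbon. C6 is that ketone carbon, O3 is its oxygen, and C6 is bonded to the two ring carbons C1 and C5, each of which carries one hydrogen. The ring double bond is C8-C9; C8 is bonded to C1, C9 is bonded to C5, and C9 carries a methoxy group in both molecules. In both reactions two bonds break, C5-C6 and C1-C6, and C6 leaves with O3 as carbon monoxide. C5-C9 rises to a double bond, C8-C1 rises to a double bond, C6-O3 rises to a triple bond, and C9-C8 drops to a single bond. The one change is the group on C8: a methoxy group in the methoxy member, an ethyl group in the ethyl member. C8 has no bond to C6; it stands next to C1, and C1 loses its bond to C6. Besides carbon monoxide, each reaction gives a six-membered ring diene that carries the group on C8 and the methoxy group on C9.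

No lower barrier is named where the two lie within 1.0 kcal/mol; either member's barrier starts from the reactant at its lowest located minimum; every barrier below is computed at B3LYP-D3(BJ)/def2-SVP in the gas phase; each structure is optimised at B3LYP-D3(BJ)/def2-SVP, and the harmonic frequencies are computed on it at the same level; 298.15 K and 1 atm, ideal gas, are the conditions of the free energies.

In electronic energy the calculation gives 35.2 kcal/mol for the methoxy member and 33.4 kcal/mol for the ethyl member; between the two lies a gap of 1.8 kcal/mol, the ethyl member being the lower.

In free energy the barrier is 32.3 kcal/mol for the methoxy member and 31.1 kcal/mol for the ethyl member: the ethyl member has the lower barrier, by 1.2 kcal/mol.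

With the change of the kind of energy the methoxy member's barrier moves by -2.9 kcal/mol and the ethyl member's by -2.3 kcal/mol; the ethyl member's barrier less the methoxy member's makes a gap of -1.8 kcal/mol before the change and of -1.2 kcal/mol after, a move of 0.6 kcal/mol.

Among 320 counted pairs that 264 reactions of the class form, the median size of a barrier's move is 3.0 kcal/mol, that of a gap's move 0.3 kcal/mol; 0.8 kcal/mol or less is the move of eight gaps in ten; counted over the 131 pairs whose gap is called in electronic energy: the same order in free energy in 111, the other order in none, too close to call in 20; this pair is one of those counted.

With a further pair of the class in view, carry the gap over from electronic energy to free energy unchanged and allow 0.8 kcal/mol, which covers eight cases of ten; a barrier by itself moves by 3.0 kcal/mol in the median, at least twice as far as a gap (0.3 kcal/mol); the 0.8 kcal/mol comes from the spread of the gaps' moves and says nothing of the error of the harmonic treatment.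

Worked on this pair: a move of 0.6 kcal/mol, within the allowance of 0.8 kcal/mol; the ethyl member has the lower barrier in electronic energy and in free energy alike: the order holds.

How often such an estimate holds was counted on some computed cases of the class; for further cases it may hold less often.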